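Notes to self on the carboxyl shift `O=[C:5](O)[O:2]/[N:6]=N/O>>O=[C:5](O)/[N+:6](=N\O)[O-:2]`. What the forecaster could see: the two drawn structures, the list of bonds that change, the method and the medium. What it could not see: any energy, any length, any bond order from the calculation.

Reading the drawing myself. In `O=[C:5](O)[O:2]/[N:6]=N/O` the carboxyl carbon C5 hangs on O2, and O2 is bonded to N6, which is doubly bonded to the next nitrogen. In `O=[C:5](O)/[N+:6](=N\O)[O-:2]` the carbon sits on N6, and O2 stays on N6 as a formally negative oxide next to a formally positive nitrogen. C5-N6 forms and C5-O2 breaks. The reacting atoms C5, O2 and N6 make a ring of three atoms at the transition state.

Now the forecast. The forecaster pictured C5 bridging O2 and N6 while the lone pair on nitrogen pushed into the carbonyl carbon. It reasoned that attack of nitrogen on a carbonyl carbon would be a natural motion, and that the negative charge growing on O2 would be accommodated by the nitrogen beside it. The forecaster thought the tight triangle would cost energy, and that the neighbouring double bond between the nitrogens would have to reorganise in part. Weighing help against cost, it guessed its barrier. The new bond to nitrogen should, in the forecaster's view, be clearly longer than a normal single bond at the saddle point. The old bond to oxygen was expected to be stretched from its normal length. The forecaster judged both bonds to be changed to similar degrees, so it expected a central transition state.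

On to the computed geometry. The bond being made ends up as a C5-N6 distance of 1.61 Å at the product end of the path, and on the way there the optimised saddle point has a C5-N6 distance of 1.71 Å at the transition state. The forecast of 1.90 Å for C5-N6 is 0.19 Å longer than the calculated value. The bond being given up starts as a C5-O2 distance of 1.40 Å at the reactant end of the path and the saddle point shows a C5-O2 distance of 1.83 Å at the transition state. For this one, the forecast of 1.82 Å for C5-O2 is 0.01 Å shorter than the calculated value and counts as a hit.

Then the energy. Convention for these notes: barriers are counted from the minimum at the reactant end of the path; unless something else is named they are given in electronic energy, in the gas phase, at ωB97M-V/def2-TZVP//B3LYP-D3(BJ)/def2-SVP. Across the three functionals, the barrier in electronic energy above the minimum at the reactant end of the path in the gas phase, always with the saddle point and the minima on both sides as optimised at B3LYP-D3(BJ)/def2-SVP, comes to 50.4 kcal/mol at B3LYP-D3(BJ)/def2-SVP, 54.1 kcal/mol at M06-2X/def2-TZVP and 52.7 kcal/mol at ωB97M-V/def2-TZVP. Set against that last figure, the blind forecast of 32.0 kcal/mol for the barrier in electronic energy above the minimum at the reactant end of the path at ωB97M-V/def2-TZVP//B3LYP-D3(BJ)/def2-SVP in the gas phase lies 20.7 kcal/mol under the calculated value.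

Finally, where on the path the saddle point sits. A note on definitions: the bond orders are of Wiberg's kind, in the IAO basis and the charges are IAO charges, at B3LYP-D3(BJ)/def2-SVP. Bond by bond, C5-N6 has covered 67% of the way to its product bond order at the transition state, and C5-O2 has covered 68% of the way to its product bond order. On position, the blind forecast that the transition state would be central does not hold: the transition state is late.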